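Look at what sits on the reacting atoms: two neighbouring carbons that each bear a hydroxyl group, and, a methylene group along the chain, a primary amide. You have the step in front of you: `C[C:3](C)(O)[CH:5](C[C:2](N)=[O:4])[OH:1]>>C[C:3](C)(O)[C:2](N)(C[CH:5]=[O:1])[OH:4]`. In this step, as in every member of its class, a carbon-carbon bond forms, a hydrogen-oxygen bond forms, a carbon-carbon bond breaks, a hydrogen-oxygen bond breaks, a carbon-oxygen single bond becomes a double bond and a carbon-oxygen double bond becomes a single bond; the members are steps that start from one molecule, all from two public data sets and recomputed here. The class takes in which changing bonds share an atom and leaves out all else in a structure; in size the members go up to 10 non-hydrogen atoms. What is the reactant? It is an open carbon chain with no ring in it. C3 is a tertiary carbon: it carries two methyl groups and a hydroxyl group, and its fourth bond goes to C5. C5 carries one hydrogen and the hydroxyl oxygen O1, which bears H1. A methylene group links C5 to C2, the carbonyl carbon of the amide, and C2 carries the amino group and the doubly bonded O4. Where does the carbon skeleton change? You find the change at C3: C3-C5 breaks and C3-C2 forms. And what happens to the hydrogen on O1? O1-H1 breaks and O4-H1 forms. C5-O1 rises to a double bond, and C2-O4 drops to a single bond. At the saddle point the reacting atoms C3, C2, O4, H1, O1 and C5 form a ring of six atoms. What is new in the product? C5 is now an aldehyde carbon, and C2 now bears the amino group, the hydroxyl group with O4, the methylene group and C3, which keeps its own hydroxyl group and two methyl groups. Electronic energies in the gas phase, barriers from the minimum at the reactant end of the path; both levels on geometries from B3LYP-D3(BJ)/def2-SVP. This step's barrier is 81.5 kcal/mol at M06-2X/def2-TZVP and 81.2 kcal/mol at ωB97M-V/def2-TZVP: it moves by -0.3 kcal/mol. In its class, 178 steps computed alike, the same change comes to +0.4 kcal/mol in the median and to between -0.5 kcal/mol and +2.2 kcal/mol in eight of ten: this step lies inside that span. The class's median move is small, +0.4 kcal/mol, so it is the allowance that counts; for a next step computed alike expect the barrier at ωB97M-V/def2-TZVP within 1.8 kcal/mol of its barrier at M06-2X/def2-TZVP plus the class's median: in the class itself that held for eight of ten or more of the steps. Taken as it is, this step's barrier at M06-2X/def2-TZVP misses the one at ωB97M-V/def2-TZVP by 0.3 kcal/mol; with the median added it reads 81.9 kcal/mol and misses by 0.7 kcal/mol: within the allowance; for this one step adding the median widens the miss. This step belongs to the 178 steps counted.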